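`CCOC(=O)[C:1]1=[CH:4][CH2:2][S:9](=O)(=O)[C@@H:3]1C`

Notes to self on sulfur dioxide loss from a five-membered ring. Two bonds have to break, C2-S9 and C3-S9, and S9 leaves with its two oxygens as `O=S=O`. C2-C4 rises to a double bond, C1-C3 rises to a double bond, and C4-C1 drops to a single bond. No pair of atoms that was unbonded becomes bonded: C3, C1, C4 and C2 stay joined in that sequence, and the organic product is the diene. With the ethoxycarbonyl member as the example, the whole change is `CCOC(=O)[C:1]1=[CH:4][CH2:2][S:9](=O)(=O)[C@@H:3]1C>>CCOC(=O)/[C:1]([CH:4]=[CH2:2])=[CH:3]\C.O=[S:9]=O`, and its diene is `C=C/C(=C/C)C(=O)OCC`.

The reactant is drawn with a five-membered ring. Going round it: C1, C4, C2, S9, C3, and back to C1. The double bond sits between C1 and C4. All eight members share a methyl group and one hydrogen on C3, two hydrogens on C2 and one hydrogen on C4. The only variable is the group on C1, and C1 is itself a reacting atom. It is one bond from C3 and two bonds from C2, through C4.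

Grouping by the atom that ties the group to C1: five members attach through carbon and three through oxygen. On the carbon side are ethoxycarbonyl, `CCOC(=O)[C:1]1=[CH:4][CH2:2][S:9](=O)(=O)[C@@H:3]1C`, methyl, `C[C:1]1=[CH:4][CH2:2][S:9](=O)(=O)[C@@H:3]1C`, (methoxycarbonyl)methyl, `COC(=O)C[C:1]1=[CH:4][CH2:2][S:9](=O)(=O)[C@@H:3]1C`, 4-methoxyphenyl, `COc1ccc([C:1]2=[CH:4][CH2:2][S:9](=O)(=O)[C@H:3]2C)cc1`, and isopropyl, `CC(C)[C:1]1=[CH:4][CH2:2][S:9](=O)(=O)[C@H:3]1C`. On the oxygen side are acetoxy, `CC(=O)O[C:1]1=[CH:4][CH2:2][S:9](=O)(=O)[C@@H:3]1C`, methoxycarbonyloxy, `COC(=O)O[C:1]1=[CH:4][CH2:2][S:9](=O)(=O)[C@@H:3]1C`, and isopropoxy, `CC(C)O[C:1]1=[CH:4][CH2:2][S:9](=O)(=O)[C@@H:3]1C`. A second cut runs through the carbonyl groups. Four members carry one: in ethoxycarbonyl the carbonyl carbon is bonded straight to C1, in acetoxy and methoxycarbonyloxy an oxygen stands between them, and in (methoxycarbonyl)methyl a methylene stands between them. In 4-methoxyphenyl a ring carbon is bonded to C1, and the methoxy group is on the opposite side of that ring.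

Open questions: how high is the barrier for each member, how far have C2-S9 and C3-S9 come at the transition state, how evenly do they go, and which other quantity changes along with the barrier?

One convention for all the energies here: energies are given in electronic energy at ωB97M-V/def2-TZVP//B3LYP-D3(BJ)/def2-SVP in the gas phase, unless something else is named, and a barrier is counted from the minimum at the reactant end of the path.

Barriers, in pairs of my own choosing. Ethoxycarbonyl and acetoxy both carry a carbonyl group, with carbon on C1 in the one and oxygen on C1 in the other. In the calculation, the barrier in electronic energy above the minimum at the reactant end of the path at ωB97M-V/def2-TZVP//B3LYP-D3(BJ)/def2-SVP in the gas phase for the ethoxycarbonyl member, 33.6 kcal/mol, is higher than that for the acetoxy member, 32.4 kcal/mol. Methyl and (methoxycarbonyl)methyl both tie a carbon bearing hydrogens to C1. Here the barrier in electronic energy above the minimum at the reactant end of the path at ωB97M-V/def2-TZVP//B3LYP-D3(BJ)/def2-SVP in the gas phase for the methyl member, 33.4 kcal/mol, is higher than that for the (methoxycarbonyl)methyl member, 31.1 kcal/mol. Isopropoxy and isopropyl share the same three-carbon unit, and isopropoxy has an oxygen between that unit and C1. For this pair, the barrier in electronic energy above the minimum at the reactant end of the path at ωB97M-V/def2-TZVP//B3LYP-D3(BJ)/def2-SVP in the gas phase for the isopropoxy member, 31.9 kcal/mol, and that for the isopropyl member, 32.6 kcal/mol, are about the same. That leaves methoxycarbonyloxy, attached through oxygen, and 4-methoxyphenyl, attached through carbon. For these two, the barrier in electronic energy above the minimum at the reactant end of the path at ωB97M-V/def2-TZVP//B3LYP-D3(BJ)/def2-SVP in the gas phase for the methoxycarbonyloxy member, 31.4 kcal/mol, is lower than that for the 4-methoxyphenyl member, 32.6 kcal/mol. The eight barriers span a range of 2.5 kcal/mol between the lowest and the highest value of the barrier in electronic energy above the minimum at the reactant end of the path at ωB97M-V/def2-TZVP//B3LYP-D3(BJ)/def2-SVP in the gas phase in the series. Beside it stands a range of 3.7 kcal/mol between the lowest and the highest value of the barrier in electronic energy above the minimum at the reactant end of the path at B3LYP-D3(BJ)/def2-SVP in the gas phase in the series.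

Now the transition state itself. How far have the two sulfur-carbon bonds come? The convention for that: bond orders are Wiberg bond orders in the IAO basis, at B3LYP-D3(BJ)/def2-SVP. On position along the path, the transition state is central in all eight members. I take two members attached through oxygen, methoxycarbonyloxy and isopropoxy. For the carbonate-free wording of it, the numbers of the one: C2-S9 has covered 54% of the way to its product bond order at the transition state of the methoxycarbonyloxy member, while C3-S9 has covered 52% of the way to its product bond order. Put as a fact of the structure, at the transition state of the methoxycarbonyloxy member, C2-S9 and C3-S9 are about equally far along. Turning to isopropoxy, C2-S9 has covered 61% of the way to its product bond order at the transition state of the isopropoxy member, while C3-S9 has covered 39% of the way to its product bond order. The comparison there: at the transition state of the isopropoxy member, C3-S9 is less advanced than C2-S9.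

How evenly do the bonds change across all eight? The measure is synchronicity, one number per member. The oxygen-attached groups show a synchronicity of 0.89 at the transition state of the acetoxy member, a synchronicity of 0.98 at the transition state of the methoxycarbonyloxy member and a synchronicity of 0.77 at the transition state of the isopropoxy member. The two carbon-attached groups with a carbonyl show a synchronicity of 0.93 at the transition state of the ethoxycarbonyl member and a synchronicity of 0.90 at the transition state of the (methoxycarbonyl)methyl member. The remaining three show a synchronicity of 0.85 at the transition state of the methyl member, a synchronicity of 0.87 at the transition state of the isopropyl member and a synchronicity of 0.87 at the transition state of the 4-methoxyphenyl member.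

Now the reaction energies, in the same groups. On the oxygen side, the computed values are a reaction energy of 13.8 kcal/mol in electronic energy between the minima at the two ends of the path at ωB97M-V/def2-TZVP//B3LYP-D3(BJ)/def2-SVP in the gas phase for the acetoxy member and a reaction energy of 10.4 kcal/mol in electronic energy between the minima at the two ends of the path at ωB97M-V/def2-TZVP//B3LYP-D3(BJ)/def2-SVP in the gas phase for the methoxycarbonyloxy member. The third oxygen-attached group comes in with a reaction energy of 16.1 kcal/mol in electronic energy between the minima at the two ends of the path at ωB97M-V/def2-TZVP//B3LYP-D3(BJ)/def2-SVP in the gas phase for the isopropoxy member. The carbon-attached groups with a carbonyl have a reaction energy of 14.7 kcal/mol in electronic energy between the minima at the two ends of the path at ωB97M-V/def2-TZVP//B3LYP-D3(BJ)/def2-SVP in the gas phase for the ethoxycarbonyl member and a reaction energy of 14.0 kcal/mol in electronic energy between the minima at the two ends of the path at ωB97M-V/def2-TZVP//B3LYP-D3(BJ)/def2-SVP in the gas phase for the (methoxycarbonyl)methyl member. The two groups of plain carbon and hydrogen come to a reaction energy of 15.8 kcal/mol in electronic energy between the minima at the two ends of the path at ωB97M-V/def2-TZVP//B3LYP-D3(BJ)/def2-SVP in the gas phase for the methyl member and a reaction energy of 14.7 kcal/mol in electronic energy between the minima at the two ends of the path at ωB97M-V/def2-TZVP//B3LYP-D3(BJ)/def2-SVP in the gas phase for the isopropyl member. The group with the methoxy-bearing ring completes the eight with a reaction energy of 15.3 kcal/mol in electronic energy between the minima at the two ends of the path at ωB97M-V/def2-TZVP//B3LYP-D3(BJ)/def2-SVP in the gas phase for the 4-methoxyphenyl member.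

Does the reaction energy go along with the barrier here?

Among the eight members, in six of the seven pairs that differ in both, the lower barrier in electronic energy above the minimum at the reactant end of the path at ωB97M-V/def2-TZVP//B3LYP-D3(BJ)/def2-SVP in the gas phase goes with the lower reaction energy between the minima at the two ends of the path, in the other one with the higher; in five further pairs the barrier differs though the reaction energy does not.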